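For the step `[H]/N=[C:6](\[NH-:7])[N@H+:2](C)[C:9](=C)C>>[H]/N=[C:6](\[NH:7][C:9](=C)C)[NH:2]C`, how high is the barrier, how far and which way is it corrected, and what margin belongs on a further step of the same class? N7-C9 has to be made and N2-C9 has to be broken. A class here gathers steps in which the same bonds change; in this step a carbon-nitrogen bond forms and a carbon-nitrogen bond breaks; its fellow members are steps that start from one molecule, from two public data sets, recomputed here. Of a structure only the changing bonds, and which of them have an atom in common, decide on membership; 9 non-hydrogen atoms is the largest member's size.

The reactant is a single molecule with two formal charges of opposite sign. Its centre is C6, which bears three nitrogens: a doubly bonded nitrogen with one hydrogen, N7 and N2. N7 carries one hydrogen and the negative formal charge. N2 carries the positive formal charge and four substituents: C6, C9, a methyl group and one hydrogen. C9 is the attachment carbon of an isopropenyl group, holding a methylene end by a double bond and a methyl group by a single bond. The chain N2, C6, N7 links the two nitrogens through one carbon, and C9 stands on its N2 end. At the saddle point the reacting atoms N2, C6, N7 and C9 form a ring of four atoms, and C9 is the atom common to the two bonds that change. The product has N7-C9 as its new bond: N7 now bears C9 and one hydrogen, N2 bears C6, the methyl group and one hydrogen, and neither nitrogen carries a formal charge.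

The two barriers are taken from the minimum at the reactant end of the path; one level serves throughout, B3LYP-D3(BJ)/def2-SVP in the gas phase, for geometries and harmonic frequencies too; in this class one molecule passes through the saddle point. The zero-point energy is the vibrational energy left at absolute zero; the saddle point's share less the starting point's is added to the electronic barrier. This step's barrier is 32.2 kcal/mol in electronic energy and 30.3 kcal/mol with zero-point energy: a correction of -1.9 kcal/mol. Four in five of 49 counted steps of the class show a correction from -3.1 kcal/mol to -1.4 kcal/mol, median -2.2 kcal/mol; this step's correction lies inside that range. With only the electronic barrier of a further step in hand: take off 2.2 kcal/mol, keep 0.9 kcal/mol as margin; at least four of five counted steps lay inside. On this step the rule predicts 30.0 kcal/mol, the calculation finds 30.3 kcal/mol, 0.3 kcal/mol away, inside the margin.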